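In `COC(=O)[CH2:3][C:5]1([N+:4](C)(C)[O-:7])CCC1>>COC(=O)[CH:3]=[C:5]1CCC1.C[N:4](C)[OH:7]`, H3-O7 forms, H3-C3 breaks and C5-N4 breaks. The step drawn here, read from left to right, is a Cope elimination.

The left side is a single molecule, `COC(=O)[CH2:3][C:5]1([N+:4](C)(C)[O-:7])CCC1`, an amine oxide. N4 carries two methyl groups, C5 and O7, with a formal positive charge on N4 and a formal negative charge on O7. C5 is a member of a four-membered carbocycle whose other three ring atoms are methylene carbons, and its remaining neighbour outside the ring is C3. C3 is a methylene carbon that carries H3, a second hydrogen and the carbonyl carbon of a methyl ester. O7, N4, C5 and C3 thus form an unbroken chain in the reactant, with H3 on its C3 end.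

The right side holds two molecules. One is `COC(=O)[CH:3]=[C:5]1CCC1`, a methyl ester in which C3-C5 rises to a double bond, with C5 as the ring end of that bond and C3 as the end bearing the ester group and one hydrogen. The other is `C[N:4](C)[OH:7]`, a neutral hydroxylamine in which N4 carries the two methyl groups and O7, and O7 carries the former H3.

The comparison is of electronic energies in the gas phase; each reaction energy is taken between the separate, relaxed molecules of the two sides; both levels are run on one set of geometries, from B3LYP-D3(BJ)/def2-SVP. At B3LYP-D3(BJ)/def2-SVP this step's reaction energy is 4.3 kcal/mol; at B3LYP-D3(BJ)/def2-TZVP it is -0.8 kcal/mol: a shift of -5.1 kcal/mol; the two levels give the reaction energy opposite signs. Over 61 counted steps of this class, shifts run from -4.3 kcal/mol to -2.0 kcal/mol in eight cases of ten, with a median of -3.0 kcal/mol; among those counted, this step lies under that span. As to a further step of the class, take 3.0 kcal/mol off its reaction energy at B3LYP-D3(BJ)/def2-SVP to estimate the one at B3LYP-D3(BJ)/def2-TZVP, allowing 1.3 kcal/mol, as far as that span reaches from the median; the margin is on the shift between the two levels alone, not on how accurate either level is. For this step the rule yields 4.3 kcal/mol less 3.0 kcal/mol, that is 1.3 kcal/mol; at B3LYP-D3(BJ)/def2-TZVP the calculation gives -0.8 kcal/mol; 2.1 kcal/mol apart, outside the margin. With the geometries unchanged, a better level, ωB97M-V/def2-TZVP, gives this step a reaction energy of +4.7 kcal/mol. In electronic energy the step is therefore uphill, not downhill.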